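The bonds to be made and broken in `C[S@:2](=[O:5])[C:6](C)(c1ccc(C(F)(F)F)cc1)[CH3:9]>>C[S:2][OH:5].C[C:6](c1ccc(C(F)(F)F)cc1)=[CH2:9]` are H9-O5, H9-C9 and C6-S2. The step drawn here, read from left to right, is a sulfoxide syn elimination. The reactant is one molecule, a sulfoxide with a configuration drawn at sulfur. S2 bears three groups: a methyl group, O5 through a drawn double bond, and C6. C6 carries no hydrogen: its four bonds go to S2, to C9, to a second methyl group and to an aryl ring that holds a trifluoromethyl group para to C6. C9 is a methyl carbon, and H9 is one of its three hydrogens. O5 carries no hydrogen in the reactant. Read along the drawn bonds, the reacting atoms form an open chain, O5, S2, C6, C9, H9, with O5 and H9 at its two ends. H9-C9 breaks, C6-S2 breaks, H9-O5 forms and C9-C6 rises to a double bond. One molecule gives two: methanesulfenic acid, where O5 now bears the former H9 and is drawn singly bonded to S2, and an alkene with a methylene end at C9 and no sulfur at C6. The class here is one where one molecule passes through the saddle point; the barriers stand above the reactant at its lowest located minimum, and B3LYP-D3(BJ)/def2-SVP, gas phase, supplied energies, geometries and harmonic frequencies. No vibration is ever at rest; what all of them keep at absolute zero is the zero-point energy, and its change enters the barrier. The correction of -3.6 kcal/mol carries this step's electronic barrier, 19.8 kcal/mol, to the barrier with zero-point energy, 16.2 kcal/mol. The median of the corrections over 127 counted steps of this class is -3.9 kcal/mol; between -4.3 kcal/mol and -3.6 kcal/mol lie four of five; the step told here lies at the upper end of that range. The class's lesson for a further step: electronic barrier less 3.9 kcal/mol for the barrier with zero-point energy; a margin of 0.4 kcal/mol covered at least four in five counted steps. On this step the rule predicts 15.9 kcal/mol, the calculation finds 16.2 kcal/mol, 0.3 kcal/mol away, inside the margin. With the geometries unchanged, a better level, ωB97M-V/def2-TZVP, gives this step an electronic barrier of 34.4 kcal/mol.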